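`n1cccc(c1)-c1ccnc(n1)Nc1cc2[cH:6][c:1]([nH]c2cc1)[C:7](=[O:2])[NH:4][c:5]1c(ccc(c1)Cl)N`

Look first at what sits around the bond between C7 and N4. C7 carries the carbonyl oxygen O2 and, through C1, an indole ring. C1 stands in the five-membered part of that ring, between the ring nitrogen with its hydrogen and the ring carbon C6. The benzene half of the indole holds an amino link to a pyrimidine, and that pyrimidine bears a pyridine. N4 carries H4 and C5. C5 belongs to a benzene ring with an amino group on the neighbouring carbon and a chlorine elsewhere on the ring. Here is the whole molecule: `n1cccc(c1)-c1ccnc(n1)Nc1cc2[cH:6][c:1]([nH]c2cc1)[C:7](=[O:2])[NH:4][c:5]1c(ccc(c1)Cl)N`.

The step is a turn around the carbon-nitrogen bond in an N-aryl amide. The same drawing serves both ends of the step, with every bond kept. What does it leave open for you? It leaves open which neighbour of N4 faces O2 at each end, what shape nitrogen takes on the way, whether the bonds beside the axis stay still, and what the crossing costs. Behind both geometries and energies stands OrbMol v2, a neural network potential. Take these questions in turn.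

Who faces O2, then? The side of O2 is held by H4 in the first minimum and by C5 in the second minimum. The dihedral angle O2-C7-N4-H4 goes from about 0° through 44° at the transition state to about 170°. The torsion O2-C7-N4-C5 reads -79° in the transition structure, against about 175° in the first minimum and about 5° in the second minimum. And how do the groups stand at the top of the path? At the transition state both groups on N4 lean toward O2, one on each face of the carbonyl plane.

Does the axis itself change? At the transition state C7-N4 is 1.44 Å; it is 1.37 Å in the first minimum and 1.37 Å in the second minimum. What about the nitrogen, does it keep its plane? At the saddle point the total of the bond angles around N4 comes to about 335°; it is 360° in the first minimum and 358° in the second minimum. And the carbonyl group? C7-O2 is 1.22 Å in the first minimum, 1.21 Å in the transition structure and 1.22 Å in the second minimum. OrbMol v2 stands in for ωB97M-V/def2-TZVPD.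

Now the neighbouring bonds. Does the one on the aryl side stay still? C5-N4 turns as well on the way. What does the indole side do? The tilt about C7-C1, counted from flat, is about 5° at all three points.

What, finally, does the crossing cost you? Barriers start from the starting minimum, as gas-phase electronic energy. The path passes a saddle point 15.8 kcal/mol above the start. The path was followed from a single starting conformer. Counted from the start, the final form is 2.6 kcal/mol higher. The far side of the path carries a return barrier of 13.2 kcal/mol. Only one of the two paths over the top was calculated.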